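`CCC(=O)[C:1]1=[CH:4]CCC[C@H:9]1[N:8]=[N+:3]=[N-:5]`

Notes for later. C1 carries a propanoyl group and is double-bonded to C4, which has one hydrogen. C9, on the other side of C1, carries one hydrogen and the azide group through N8. The step as drawn: `CCC(=O)[C:1]1=[CH:4]CCC[C@H:9]1[N:8]=[N+:3]=[N-:5]>>CCC(=O)[C:1]1=[CH:9]CCC[C@@H:4]1[N:5]=[N+:3]=[N-:8]`.

As drawn, from left to right, this step is a [3,3]-sigmatropic shift of an allylic azide (Winstein rearrangement). The two sides of this step are mirror images of one molecule, which a drawing without stereo marks does not show: the step is degenerate.

Both molecules are cyclohexenes bearing a propanoyl group and an azide group. The ring has six atoms, three of them methylene carbons. In the reactant the azide chain runs N8, N3, N5, with N8 on C9 and N5 at the free end. In the product the chain runs N5, N3, N8, with N5 on C4 and N8 at the free end. N8-C9 breaks and N5-C4 forms. C1-C4 drops to a single bond and C9-C1 rises to a double bond. In the product C4 carries one hydrogen, N5 and a methylene group, while C9 carries one hydrogen, C1 and a methylene group. C1 has no hydrogen, and the carbonyl carbon of the propanoyl group is bonded straight to it.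

A barrier is counted from the reactant at its lowest located minimum; a solvent model enters by single points alone, on the geometries optimised in the gas phase; every barrier here is an electronic energy at B3LYP-D3(BJ)/def2-SVP. This step has a barrier of 24.6 kcal/mol in the gas phase and one of 23.7 kcal/mol in a conductor-like polarizable continuum model of toluene: the change of medium shifts the barrier by -0.9 kcal/mol. Among the steps counted for the class, 140 in all, the shifts centre on a median of -0.9 kcal/mol, with eight of ten inside -1.4 kcal/mol to -0.4 kcal/mol; this step does not belong to those counted and lies within that span; most steps with a note of their own were left out of such counts, and so was this one. With a further step of the class in view, take 0.9 kcal/mol off its barrier in the gas phase to estimate the one in the conductor-like model of toluene, in most cases within 0.5 kcal/mol (so far does the span reach from its median); the margin takes up the spread of the shift: how near a continuum model comes to a real solvent is another matter; at 0.5 kcal/mol the margin is over half of the median's 0.9 kcal/mol: the rule says which way the barrier shifts rather than how far. For the step at hand, 24.6 kcal/mol less 0.9 kcal/mol gives 23.7 kcal/mol, the very value computed in the conductor-like model of toluene, to the tenth; the barrier in the gas phase, left as it is, lies 0.9 kcal/mol from the value computed in the conductor-like model of toluene.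

How often such an estimate holds was counted on some computed cases of the class; for further cases it may hold less often.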